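`[H]/N=[CH:7]\[C:3](=C)/[C:8](O)=[CH:1]\C`

Question: what does a methyl group in place of hydrogen on C7 do to the barrier and to the transition state of this shift of an imine carbon?

The reacting atoms C7, C3, C8 and C1 form a ring of four at the transition state. In the reactant of the hydrogen member, `[H]/N=[CH:7]\[C:3](=C)/[C:8](O)=[CH:1]\C`, C7 is bonded to C3, C3 to C8 and C8 to C1. In its product, `[H]/N=[CH:7]\[C@H:1](C)[C:8](O)=[C:3]=C`, C7 is bonded to C1. Between the two drawings C7-C1 forms and C3-C7 breaks, C8-C3 rises to a double bond and C8-C1 drops to a single bond. The methyl member, `[H]/N=[C:7](/C)[C:3](=C)/[C:8](O)=[CH:1]\C>>[H]/N=[C:7](/C)[CH:1](C)[C:8](O)=[C:3]=C`, has the same four atoms and the same four bonds. The varied group stands on C7 itself, the atom that gives up one bond and takes on another.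

Three things are open. How high is the barrier in each member? How long are the two bonds to C7 at each saddle point? What charge sits on C7 and on the two carbons beside it in the ring?

For what comes next, energies are given in electronic energy at B3LYP-D3/TZVP in the gas phase, unless something else is named, and a barrier is counted from the reactant as the data set optimised it on its own. The energies are the RGD1 data set's own, at B3LYP-D3/TZVP; the set assigned each saddle point to its reaction with a trained classifier and reports no path followed from any of them at a DFT level; bond orders and charges are ours, at B3LYP-D3(BJ)/def2-SVP on the data set's geometries. The calculation gives this for the change of group: from the hydrogen member to the methyl member the barrier in electronic energy at B3LYP-D3/TZVP in the gas phase (above the reactant as the data set optimised it on its own) goes up by 1.1 kcal/mol, from 82.0 kcal/mol to 83.1 kcal/mol.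

Now the transition states. The bond that C7 gives up is C3-C7, and the calculation finds that C3-C7 at the transition state of the hydrogen member, 2.06 Å, is shorter than that bond at the transition state of the methyl member, 2.22 Å. For the bond that C7 takes on, it finds that C7-C1 at the transition state of the hydrogen member, 2.07 Å, is shorter than that bond at the transition state of the methyl member, 2.25 Å. Within the hydrogen member, C7-C1 at the transition state of the hydrogen member, 2.07 Å, and C3-C7, 2.06 Å, are about the same.

On how far the bonds have changed, by bond order is meant the Wiberg bond order in the IAO basis, by charge the IAO charge, at B3LYP-D3(BJ)/def2-SVP on the data set's geometries. By that count, at the transition state of the hydrogen member, C3-C7 is further along than C7-C1, and at the transition state of the methyl member, C7-C1 is less advanced than C3-C7. As to position, the transition state is central in both members.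

Then the charges, beginning with the atom that bears the group: the calculation finds that the charge on C7 at the transition state of the methyl member, 0.27 e, is more positive than that at the transition state of the hydrogen member, 0.11 e. On the carbon that C7 leaves, the charge on C3 at the transition state of the hydrogen member, -0.19 e, is more positive than that at the transition state of the methyl member, -0.24 e. On the carbon that C7 joins, the charge on C1 at the transition state of the hydrogen member, -0.21 e, is more positive than that at the transition state of the methyl member, -0.24 e.

For the product side, the calculation finds that the reaction energy in electronic energy at B3LYP-D3/TZVP in the gas phase (between the molecules of the two sides, each as the data set optimised it on its own) for the methyl member, 14.0 kcal/mol, is lower than that for the hydrogen member, 15.1 kcal/mol.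

Which C3-C7 distance at the transition state goes with which barrier?

In this pair the lower barrier in electronic energy at B3LYP-D3/TZVP in the gas phase goes with the shorter C3-C7 distance at the transition state.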